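`C=C/[CH:3]=[N+:8](/C)[CH2-:9].N#CC[CH:2]=[CH2:4]>>C=C[C@H:3]1[N:8](C)[CH2:9][CH2:4][C@@H:2]1CC#N`

`C=C/[CH:3]=[N+:8](/C)[CH2-:9].FC(F)(F)[CH:2]=[CH2:4]>>C=C[C@@H:3]1[N:8](C)[CH2:9][CH2:4][C@H:2]1C(F)(F)F`

One class holds both reactions shown: taken from left to right as drawn, either one is a 1,3-dipolar cycloaddition of an azomethine ylide to an alkene.

One change between the two structures: the cyanomethyl member has a cyanomethyl group on C2 where the trifluoromethyl member has a trifluoromethyl group. The rest of this note goes for both. Left-hand side: two molecules. The ylide has C3 double-bonded to N8, a positive formal charge on N8, a negative one on the methylene end C9, and a vinyl group on C3. The alkene is C2 double-bonded to C4, with C4 a terminal methylene. Right-hand side: one molecule with a ring of five atoms, C3, N8, C9, C4 and C2, and no formal charges. New bonds: C3-C2 and C9-C4. C3-N8 drops to a single bond, C2-C4 drops to a single bond, and those two double bonds are gone. Where the group sits: directly on C2, an atom whose bonds change, on each side. On the left C2 holds it beside the double bond to C4; on the right C2 holds it on the ring, between C3 and C4. In the cyanomethyl member a methylene carbon is bonded to C2 and carries the cyano group, one atom away from C2. In the trifluoromethyl member the carbon bonded to C2 carries the three fluorines.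

Both reaction energies are defined alike: the difference between the separate, relaxed molecules of the two sides, with the left-hand side subtracted; lower means more negative or less positive, and a lower member is named only where the two differ by more than 1.0 kcal/mol; reactants and products keep their gas-phase structures, and the solvent model is applied to these in a single-point calculation; neither the kind of energy nor the level changes: each number is an electronic reaction energy at B3LYP-D3(BJ)/def2-SVP.

The reaction energies in the gas phase are -63.2 kcal/mol (the cyanomethyl member) and -65.5 kcal/mol (the trifluoromethyl member): a difference of 2.3 kcal/mol, and the trifluoromethyl member lies lower.

The cyanomethyl member's reaction energy in a conductor-like polarizable continuum model of toluene amounts to -61.3 kcal/mol, the trifluoromethyl member's to -63.4 kcal/mol, so that the trifluoromethyl member lies 2.1 kcal/mol lower.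

Subtracting the cyanomethyl member's reaction energy from the trifluoromethyl member's gives the energy of a formal exchange: the trifluoromethyl member's reaction forwards, the cyanomethyl member's backwards.

As the medium changes, the cyanomethyl member's reaction energy shifts by +1.9 kcal/mol, the trifluoromethyl member's by +2.1 kcal/mol; the difference reads -2.3 kcal/mol in the gas phase and -2.1 kcal/mol in the conductor-like model of toluene and so changes by 0.2 kcal/mol.

For this class the count runs over 381 pairs, which draw on 354 reactions: by size, reaction energies shift by 2.3 kcal/mol in the median and differences change by 0.3 kcal/mol; eight in ten differences change by no more than 0.5 kcal/mol; of 298 pairs with a lower member in the gas phase, that member is still the lower in the conductor-like model of toluene in 288, the other one in none, and the call is too close in 10; that count includes this pair.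

For one more pair from the class, the difference in the gas phase is kept as the estimate in the conductor-like model of toluene, with 0.5 kcal/mol either way covering eight cases out of ten; of the 298 ranked pairs the ranking survives in 288; one reaction energy alone shifts by 2.3 kcal/mol in the median, at least double the 0.3 kcal/mol of a difference; agreement between the two settings is counted; the accuracy of the continuum model is a separate matter.

The rule, applied to this pair, misses by 0.2 kcal/mol, within the 0.5 kcal/mol allowed; the trifluoromethyl member stays the lower member, in the gas phase and in the conductor-like model of toluene.

How often such an estimate holds was counted on some computed cases of the class; for further cases it may hold less often.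

On the same geometries the more reliable ωB97M-V/def2-TZVP gives gas-phase reaction energies of -71.1 kcal/mol for the cyanomethyl member and -72.5 kcal/mol for the trifluoromethyl member.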